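`C[S@@:7](=[O:1])[CH2:8][CH2:5]C=O>>C[S:7][OH:1].O=C[CH:5]=[CH2:8]`

`CN(C)C(=O)[CH2:5][CH2:8][S@@:7](C)=[O:1]>>CN(C)C(=O)[CH:5]=[CH2:8].C[S:7][OH:1]`

The two reactions drawn here belong to one class: read from left to right, each is a sulfoxide syn elimination.

The formyl member and the dimethylcarbamoyl member share one reacting core. Each starts from a methyl sulfoxide: the sulfur S7 carries a methyl group and the oxygen O1, and it is bonded to the methylene carbon C8. C8 is bonded in turn to C5, a second methylene carbon, and one of the hydrogens on C5 is named H5. The drawn changes are the same in both reactions: H5-O1 forms, H5-C5 breaks, C8-S7 breaks, S7-O1 drops to a single bond, and C5-C8 rises to a double bond. O1 stays on S7 throughout. The one group that differs stands on C5: a formyl group in the formyl member, and a carbonyl carbon bearing a dimethylamino group in the dimethylcarbamoyl member. It therefore sits directly on a reacting atom, the atom that gives up H5 and joins the new double bond. Both reactions give methanesulfenic acid, in which S7 keeps its methyl group and O1 now carries the former H5. The alkene product is propenal in the formyl member and the dimethylamide of propenoic acid in the dimethylcarbamoyl member, each with C8 as its methylene end.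

All barriers here are electronic energies from one level, B3LYP-D3(BJ)/def2-SVP; the zero of both barriers is the reactant at its lowest located minimum; the energies in both media rest on the geometries optimised in the gas phase; gaps of 1.0 kcal/mol or less are left uncalled. In the gas phase, the formyl member has a barrier of 13.7 kcal/mol and the dimethylcarbamoyl member one of 19.0 kcal/mol: the two lie 5.3 kcal/mol apart, and the formyl member has the lower barrier. In a conductor-like polarizable continuum model of toluene the calculation gives 14.7 kcal/mol for the formyl member and 19.8 kcal/mol for the dimethylcarbamoyl member, a gap of 5.1 kcal/mol with the formyl member as the lower. The formyl member's barrier moves by +1.0 kcal/mol from the gas phase to the conductor-like model of toluene, the dimethylcarbamoyl member's by +0.8 kcal/mol: the gap (the dimethylcarbamoyl member's barrier less the formyl member's) goes from +5.3 kcal/mol to +5.1 kcal/mol and so moves by 0.2 kcal/mol. With 74 pairs of 69 reactions of this class counted, barriers move by 1.0 kcal/mol in the median, gaps by 0.3 kcal/mol, each taken without its sign; in eight of ten pairs the gap moves by 0.8 kcal/mol at most; where the gap is called in the gas phase, in 59 pairs, the order holds in the conductor-like model of toluene in 54, turns in none and is too close to call in 5; the count takes in this pair too. As for a further pair of this class, the gap in the conductor-like model of toluene is usually found within 0.8 kcal/mol of the gap in the gas phase; against a gap's 0.3 kcal/mol, a barrier's own median move is 1.0 kcal/mol: twice as much or more; these numbers leave aside how near the continuum model comes to the truth. With 0.2 kcal/mol, the move of this pair's gap lies within the allowance of 0.8 kcal/mol; the pair's order holds: the formyl member has the lower barrier in the gas phase and in the conductor-like model of toluene.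

How often such an estimate holds was counted on some computed cases of the class; for further cases it may hold less often.

Oxidised sulfur needs a larger basis than def2-SVP. B3LYP-D3(BJ)/def2-SVP puts the gas-phase barriers too low: on the same geometries ωB97M-V/def2-TZVP gives 22.2 kcal/mol for the formyl member and 28.3 kcal/mol for the dimethylcarbamoyl member.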